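`CC/[CH:5]=[CH:2]/[O:8][CH2:3]/[CH:4]=[CH:7]/C`

C5-C7 has to form and O8-C3 has to break in this reaction as drawn: `CC/[CH:5]=[CH:2]/[O:8][CH2:3]/[CH:4]=[CH:7]/C>>CC[C@@H:5]([C@H:7](C)[CH:4]=[CH2:3])[CH:2]=[O:8]`. As drawn, from left to right, this step is a Claisen-type [3,3]-sigmatropic rearrangement of an allyl vinyl or allyl aryl ether, sulfide or amine.

The reactant is one open-chain ether, and O8 is its only heteroatom. On one side of O8 stands C2, which carries one hydrogen and is doubly bonded to C5; C5 carries one hydrogen and an ethyl group. On the other side of O8 stands C3, a methylene carbon joined to C4. C4 carries one hydrogen and is doubly bonded to C7, which carries one hydrogen and a methyl group. Both double bonds are drawn trans. The ethyl and methyl groups are the only substituents on the chain running C5, C2, O8, C3, C4, C7. Neither molecule carries a formal charge, and neither has a ring as drawn.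

In the same step, C5-C7 forms as a new carbon-carbon bond between the two ends of that chain, and O8-C3 breaks at its middle. C2-O8 rises to a double bond, and C3-C4 rises to a double bond. C5-C2 drops to a single bond, and C4-C7 drops to a single bond. At the saddle point the six reacting atoms form a ring, in a chair shape.

The product is an open-chain isomer of the reactant. New in it are the aldehyde at C2, with O8 as its carbonyl oxygen, and the terminal alkene, with C3 as its methylene end. C5 now bears the ethyl group, the aldehyde carbon, C7 and one hydrogen; C7 bears the methyl group, C4, C5 and one hydrogen. Both are stereocentres, each drawn with a defined configuration.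

Geometries from B3LYP-D3(BJ)/def2-SVP; on them electronic energies in the gas phase, barriers from the reactant at its lowest located minimum. From B3LYP/def2-SVP to B3LYP-D3(BJ)/def2-SVP this step's barrier goes from 31.5 kcal/mol to 26.9 kcal/mol: by -4.6 kcal/mol. Over 2,091 steps of the class, computed alike, that change has a median of -3.3 kcal/mol; its middle eight tenths run from -5.2 kcal/mol to -1.6 kcal/mol: this step lies inside that span. In eight of ten or more of these steps the class's median, added to the barrier at B3LYP/def2-SVP, gave the barrier at B3LYP-D3(BJ)/def2-SVP to within 1.9 kcal/mol: on a next step of the class computed alike allow for that much. Held against this step: the sum, 28.2 kcal/mol, lies 1.3 kcal/mol from the barrier at B3LYP-D3(BJ)/def2-SVP, 26.9 kcal/mol: inside the allowance.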